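How high is the barrier in this step, and how long are the changing bonds at its transition state?

The forecaster saw the structures, the bonds that change, the level and the medium. It saw no energy, no length and no bond order. Here is the reaction as drawn: `c1c(cc2c(c1)[nH]cc2-c1nc(cs1)-c1c[nH]c2[c:9](nccc12)[Cl:7])Br.C1[NH:3]CCC1>>[Cl-:7].C1C[NH+:3](CC1)[c:9]1c2c(c(-c3csc(n3)-c3c4c([nH]c3)ccc(Br)c4)c[nH]2)ccn1`. What happens here is an attack of a neutral amine at a chlorine-bearing heteroaryl carbon. The substrate carries a bromine-bearing indole, linked through a thiazole to the ring system that holds the chlorine. C9 bears Cl7 and stands next to a ring nitrogen. The pyrrolidine offers N3, which carries one hydrogen. C9-N3 forms and Cl7-C9 breaks. On the product side stand a chloride and a ring in which N3 bears a positive charge.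

The forecaster expected the ring nitrogen to draw electron density from C9. It thought the fused pyrrole ring would donate electrons. It reasoned that the step would turn two neutral partners into a separated charge pair in the gas phase. It expected weak contacts from the pyrrole hydrogen and the amine hydrogen to help hold the departing chloride. Even so, the forecaster judged that the cost of disturbing the ring and separating charge should outweigh that help. The forecaster pictured a late transition state for the nitrogen attack, since charge should build only once the new bond is largely formed. It expected C9-N3 to be only moderately longer than a finished bond. It expected Cl7-C9 to be clearly stretched as chloride character develops.

The geometries and energies were computed with OrbMol v2 (a neural network potential). Gas-phase electronic energy is meant, measured from the complex of the two partners. The substrate and the pyrrolidine face a barrier of 29.3 kcal/mol. The blind forecast of 35.0 kcal/mol for the barrier was 5.7 kcal/mol too high. For the step as a whole, the computation gives a -21.9 kcal/mol reaction energy, from one end of the path to the other, where the products stay together as an ion pair. One conformer and arrangement of the partners was followed, and a lower one is not ruled out.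

Now for the structure of the saddle point. Wiberg bond orders and charges are those of GFN2-xTB. Look at the two molecules there: the substrate has taken up electron density at the transition state, and the pyrrolidine has given up electron density at the saddle point. The new bond appears as C9-N3 with a bond order of 0.54 in the transition structure. Next to C9-N3 at 1.46 Å at the path's end stands C9-N3 at 1.75 Å in the transition state. The guess of 1.62 Å for C9-N3 ended up 0.13 Å too short.

The bond to chlorine is the remaining question. The calculation shows Cl7-C9 with a bond order of 0.69. Beside Cl7-C9 at 1.75 Å at the reactant end of the path stands Cl7-C9 at 1.97 Å in the transition state. The guess of 2.25 Å for Cl7-C9 proved 0.28 Å too long. The potential mimics ωB97M-V with def2-TZVPD. One shift fitted to DFT on similar steps lowered the energy of the saddle point by three tenths of a kcal/mol.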